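`COC(OC)[C@H](C)[c:6]1[n:4][s:9][c:8](=O)[o:2]1>>COC(OC)[C@H](C)[C:6]#[N+:4][S-:9].O=[C:8]=[O:2]`

`C[C@H](CC#N)[c:6]1[n:4][s:9][c:8](=O)[o:2]1>>C[C@H](CC#N)[C:6]#[N+:4][S-:9].O=[C:8]=[O:2]`

The two reactions drawn here belong to one class: read from left to right, each is a loss of carbon dioxide from a 1,3,4-oxathiazol-2-one to a nitrile sulfide.

What stays the same in both: the ring and everything that happens to it. Each reactant has a five-membered ring of one sulfur, one nitrogen, one oxygen and two carbons, with a carbonyl oxygen outside the ring. Going round it: C6, N4, S9, C8, O2, back to C6. C8 is the carbonyl carbon, and C6 is the ring carbon that holds the side chain. Two bonds break, the same pair in the dimethoxymethyl member and the cyanomethyl member: C6-O2 and S9-C8. No new bond forms between atoms that were apart. In the products, C6-N4 is drawn as a triple bond and C8-O2 as a double bond. Each reactant gives carbon dioxide, built from C8, O2 and the carbonyl oxygen, and a nitrile sulfide, the chain C6, N4, S9 with a formal plus charge on N4 and a formal minus charge on S9. The side chain begins at a stereocentre bonded to C6, which also carries a methyl group and a hydrogen. The one change sits on that stereocentre: a dimethoxymethyl group in the dimethoxymethyl member, a cyanomethyl group in the cyanomethyl member. The changed group is one carbon away from C6 and is bonded to no reacting atom itself.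

The zero of both barriers is the reactant at its lowest located minimum; which barrier is the lower is said only for gaps over 1.0 kcal/mol; the barriers are given in electronic energy, all of them at B3LYP-D3(BJ)/def2-SVP; the energies in both media rest on the geometries optimised in the gas phase.

In the gas phase one finds a barrier of 31.0 kcal/mol for the dimethoxymethyl member and of 34.4 kcal/mol for the cyanomethyl member; the dimethoxymethyl member's is the lower by 3.4 kcal/mol.

The barriers in a conductor-like polarizable continuum model of acetonitrile are 30.2 kcal/mol for the dimethoxymethyl member and 31.6 kcal/mol for the cyanomethyl member, a gap of 1.4 kcal/mol with the dimethoxymethyl member as the lower.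

Going from the gas phase to the conductor-like model of acetonitrile, the barrier of the dimethoxymethyl member moves by -0.8 kcal/mol, that of the cyanomethyl member by -2.8 kcal/mol; with its sign, as the cyanomethyl member's barrier less the dimethoxymethyl member's, the gap reads +3.4 kcal/mol and then +1.4 kcal/mol: a move of 2.0 kcal/mol.

Across 189 counted pairs of 157 reactions in this class, a barrier's move has a median size of 1.1 kcal/mol, a gap's move one of 0.5 kcal/mol, and eight of ten gaps move by no more than 1.3 kcal/mol; 73 of the pairs have a gap that is called in the gas phase: in the conductor-like model of acetonitrile the order is kept in 51 of these, turned round in none and too close to call in 22; this pair is one of those counted.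

Turning to a further pair of the class, what the gap is in the gas phase serves as the estimate in the conductor-like model of acetonitrile, and eight of ten stay within 1.3 kcal/mol of that; a barrier by itself moves by 1.1 kcal/mol in the median, at least twice as far as a gap (0.5 kcal/mol); how true the continuum model is lies outside these numbers.

For this pair the gap's move is 2.0 kcal/mol: beyond the 1.3 kcal/mol that covers eight cases of ten; and the order stands: the lower barrier is the dimethoxymethyl member's in the gas phase and in the conductor-like model of acetonitrile.

How often such an estimate holds was counted on some computed cases of the class; for further cases it may hold less often.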